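Note to self: the forecaster had the structures, the bonds that change, the level and the medium. It had no number from the calculation, so everything it said about this step came from reading the drawing. The drawing it read: `COC(=O)C[NH2+:1][BH3-:3].CC[C:5](C(F)(F)F)=[O:4]>>COC(=O)C[NH:1][BH2:3].CC[C@@H:5](C(F)(F)F)[OH:4]`. The step drawn here, read from left to right, is a transfer of two hydrogens from an amine borane to a carbonyl group. Partner A is `[BH3-:3][NH2+:1]CC(=O)OC`, which bears N1, H3, B3 and H1, and partner B is `CC[C:5](=[O:4])C(F)(F)F`, which bears O4 and C5.

Reading the structures first. In partner A, N1 carries H1, a second hydrogen, the methylene carbon next to the ester group, and B3. B3 carries H3 and two more hydrogens. Formally the plus charge sits on nitrogen and the minus charge on boron. In partner B, C5 is double-bonded to O4 and carries an ethyl group and the trifluoromethyl group. The labels send H3 from B3 to C5 and H1 from N1 to O4. So H3-C5 and H1-O4 form, B3-H3 and H1-N1 break, and C5-O4 drops to a single bond.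

The forecaster reasoned that the trifluoromethyl group on C5 would make that carbon unusually electrophilic. It reasoned that the ester group on the carbon next to N1 would make the nitrogen less electron-rich and its proton more acidic. Both effects should make the barrier low next to that of an ordinary ketone. The forecaster expected a strongly exothermic step. It concluded that such a step with so electrophilic an acceptor should have an early transition state. It pictured H3 only partway to C5 with the forming bond still long. The forecaster expected H1 to stay mostly on N1, and it expected H1-O4 to be the longer of the two forming distances. The forecaster guessed a figure for each of those two distances and one for the barrier above the separated molecules.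

Now the calculation, beginning with the shape of the path. Along the path the bonds change in one stage, and the saddle point has a single imaginary frequency of 566i cm-1. Of the stretching of the four forming and breaking bonds in the imaginary mode, H3-C5 makes up 52%.

How far has H3 travelled toward C5? The distance to aim at is an H3-C5 distance of 1.11 Å at the product end of the path, and the optimised transition state has an H3-C5 distance of 1.40 Å at the transition state. The forecast of 1.50 Å for H3-C5 is 0.10 Å longer than the calculated value and counts as a hit.

Then the oxygen side. The path ends with an H1-O4 distance of 0.97 Å at the product end of the path, and the saddle point has an H1-O4 distance of 1.44 Å at the transition state. The forecast of 1.60 Å for H1-O4 is 0.16 Å longer than the calculated value.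

And the bonds being given up? On the boron side the path starts with a B3-H3 distance of 1.23 Å at the reactant end of the path and reaches a B3-H3 distance of 1.37 Å at the transition state. On the nitrogen side it starts with an H1-N1 distance of 1.03 Å at the reactant end of the path and reaches an H1-N1 distance of 1.11 Å at the transition state.

Lengths alone leave open how far each bond has come, so bond orders are next. The bond orders are of Wiberg's kind, in the IAO basis and the charges are IAO charges, at B3LYP-D3(BJ)/def2-SVP. The bond order of H3-C5 at the transition state, 0.40, is larger than that of H1-O4, 0.24. The bond order of B3-H3 at the transition state, 0.52, is smaller than that of H1-N1, 0.64. Elsewhere the saddle point has a C5-O4 bond order of 1.40 at the transition state and a B3-N1 bond order of 0.89. H3-C5 has made 44% of its change in bond order, and H1-O4 has made 27% of its change in bond order. B3-H3 has made 47% of its change in bond order, and H1-N1 has made 24% of its change in bond order. B3-H3 and H3-C5 are about equally far along at the transition state. The four forming and breaking bonds have made 35% of their change in bond order on average at the transition state. Where the saddle point sits on the path: the blind forecast that the transition state would be early holds: the transition state is early.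

How much charge has moved by then? Partner A has given up 0.30 e of charge at the transition state, and partner B has taken up 0.30 e of charge at the transition state. Boron starts with -0.35 e on B3 at the reactant end of the path and reaches -0.17 e on B3 at the transition state. Oxygen goes from -0.39 e on O4 at the reactant end of the path to -0.54 e on O4 at the transition state.

Which pair of frontier orbitals sits closer? The gap from the HOMO of partner B to the LUMO of partner A at B3LYP-D3(BJ)/def2-SVP, 7.2 eV, is larger than the gap from the HOMO of partner A to the LUMO of partner B at B3LYP-D3(BJ)/def2-SVP, 5.8 eV.

Now the energies. Here the level is ωB97M-V/def2-TZVP//B3LYP-D3(BJ)/def2-SVP in the gas phase, energies are told in electronic energy and a barrier is measured from the separated molecules, save where something else is named. Getting the partners into shape comes first: the electronic distortion energy of partner A at B3LYP-D3(BJ)/def2-SVP in the gas phase, 16.9 kcal/mol, is larger than that of partner B, 15.3 kcal/mol. Once distorted, they meet with an electronic interaction energy of -38.5 kcal/mol between the two distorted partners at the transition state at B3LYP-D3(BJ)/def2-SVP in the gas phase. Across the whole step the calculation has a reaction energy of -26.0 kcal/mol between the separate, relaxed molecules of the two sides, in electronic energy at ωB97M-V/def2-TZVP//B3LYP-D3(BJ)/def2-SVP in the gas phase. For the saddle point there is a barrier of 11.5 kcal/mol above the complex of the two partners, in electronic energy at ωB97M-V/def2-TZVP//B3LYP-D3(BJ)/def2-SVP in the gas phase. Next comes a barrier of 0.9 kcal/mol above the separated molecules, in electronic energy at ωB97M-V/def2-TZVP//B3LYP-D3(BJ)/def2-SVP in the gas phase. The blind forecast of 11.0 kcal/mol for the barrier in electronic energy above the separated molecules at ωB97M-V/def2-TZVP//B3LYP-D3(BJ)/def2-SVP in the gas phase lies 10.1 kcal/mol over the calculated value.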